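Start with the groups in this drawing, `N#C[C@H:7]1[C:9](=O)[CH:4]=[C:8]1Oc1ccccc1>>N#C/[CH:7]=[C:8](\Oc1ccccc1)[CH:4]=[C:9]=O`: a cyano group sits on C7, a phenoxy group sits on C8 through its oxygen, and C9 carries a carbonyl oxygen. The step drawn here, read from left to right, is an electrocyclic ring opening of a cyclobutenone to a vinylketene. What is the molecule on the left? It is a cyclobutenone: C7, C9, C4 and C8 make up a four-membered ring, C4 and C8 share the ring's double bond, and C7, with its one hydrogen, is a stereocentre. And the molecule on the right? It is an open chain, and you can read it from end to end: the cyano group, C7, C8, C4, C9 and the ketene oxygen. Which bond is gone? C9-C7 breaks, and with it the ring opens. Which bonds are new? You will find no pair of atoms bonded on the right that was unbonded on the left. What you do find is a new placing of the drawn double bonds. C8-C7 rises to a double bond. C9-C4 rises to a double bond, and C9 now stands between two double bonds, one to C4 and one to its oxygen. C4-C8 drops to a single bond. The stereocentre at C7 is gone on the right, and the drawing places the cyano group and the phenoxy oxygen on the same side of C8-C7. Each reaction energy is the difference between the minima at the two ends of the path: what the product side has, less what the reactant side has; energies, geometries and harmonic frequencies alike come from B3LYP-D3(BJ)/def2-SVP, gas phase; the class is one in which one molecule becomes another; each species counts as an ideal gas at 1 atm, 298.15 K. In electronic energy the reaction energy is -4.5 kcal/mol, in free energy -6.1 kcal/mol: this step's correction comes to -1.6 kcal/mol. By itself the entropy term is -1.0 kcal/mol: no molecule is gained or lost, so little free motion is traded for vibration or back; beside the entropy term stands -0.6 kcal/mol of zero-point energy and thermal enthalpy. Taking every class together, over 550 computed steps in which one molecule becomes another, none larger than 23 non-hydrogen atoms, +0.7 kcal/mol is the median correction, and from -1.8 kcal/mol to +3.6 kcal/mol lie four in five; where no class is known, add 0.7 kcal/mol to the electronic reaction energy and keep a margin of 2.9 kcal/mol. The 127 steps counted for this class have their median correction at -1.6 kcal/mol, and four in five of the corrections lie between -2.4 kcal/mol and -0.8 kcal/mol; the step told here stands inside that range. The finer rule puts the reaction energy in free energy of a further step of the class at its electronic reaction energy less 1.6 kcal/mol, margin 0.8 kcal/mol, that range's farthest reach from its median; it is the correction's spread that the margin measures: how accurate the reaction energy is at this level is another matter. For this step the coarser estimate is -3.8 kcal/mol, the computed value -6.1 kcal/mol: 2.3 kcal/mol away, inside the coarser rule's margin of 2.9 kcal/mol. With the class's median, -4.5 kcal/mol less 1.6 kcal/mol, the estimate for this step, -6.1 kcal/mol, meets the computed value to the tenth; the nearer estimate is the class's.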